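`O=c1o[cH:3][cH:9][cH:1][cH:5]1.C1CC1[CH:6]=[CH2:4]>>O=C1O[C@H:3]2[CH:9]=[CH:1][C@@H:5]1[CH2:4][C@H:6]2C1CC1`

`O=c1o[cH:3][cH:9][cH:1][cH:5]1.COC(OC)[CH:6]=[CH2:4]>>COC(OC)[C@H:6]1[C@H:3]2OC(=O)[C@H:5]([CH:1]=[CH:9]2)[CH2:4]1`

Each of the two reactions drawn here, read from left to right, is a Diels-Alder reaction of a 2-pyrone with an alkene.

Common to the cyclopropyl member and the dimethoxymethyl member is the pyrone, a six-membered ring that holds one ring oxygen with a carbonyl carbon beside it. In the pyrone, C3 is bonded to the ring oxygen and C5 to the carbonyl carbon, with C9 and C1 between them; these four carbons are the diene. In the alkene, C4 is the methylene end and C6 is the other alkene carbon. In both reactions two bonds form, C5-C4 and C3-C6, and no bond is drawn as breaking. C4-C6 drops to a single bond, C9-C3 and C5-C1 drop to single bonds, and C1-C9 rises to a double bond. The one group changed is the substituent on C6: a cyclopropyl ring, joined through one of its three carbons, in the cyclopropyl member, and a carbon bearing two methoxy groups in the dimethoxymethyl member. It stands directly on an atom that gains a bond. Each product is a bridged bicyclic lactone: C3 and C5 are the bridgeheads, linked by the intact ester unit, by the bridge through C9 and C1, and by the new bridge through C4 and C6.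

Electronic energy and the gas phase apply to every barrier here; either member's barrier starts from the separated molecules; each structure is the one optimised at B3LYP-D3(BJ)/def2-SVP, whatever the level of its energy; which barrier is the lower is said only for gaps over 1.0 kcal/mol.

The cyclopropyl member comes to a barrier of 17.6 kcal/mol at B3LYP-D3(BJ)/def2-SVP, the dimethoxymethyl member to one of 12.9 kcal/mol; the gap is 4.7 kcal/mol, and the lower barrier is the dimethoxymethyl member's.

The barriers at B3LYP-D3(BJ)/def2-TZVP are 21.3 kcal/mol for the cyclopropyl member and 17.8 kcal/mol for the dimethoxymethyl member, a gap of 3.5 kcal/mol with the dimethoxymethyl member as the lower.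

The barriers move by +3.7 kcal/mol for the cyclopropyl member and by +4.9 kcal/mol for the dimethoxymethyl member between B3LYP-D3(BJ)/def2-SVP and B3LYP-D3(BJ)/def2-TZVP; the gap between the two, counted as the dimethoxymethyl member's barrier less the cyclopropyl member's, changes from -4.7 kcal/mol to -3.5 kcal/mol, by 1.2 kcal/mol.

For the 178 pairs counted in this class, which 125 reactions make up, a barrier's move has a median size of 4.0 kcal/mol, a gap's move one of 0.4 kcal/mol, and eight of ten gaps move by no more than 0.9 kcal/mol; among the 128 pairs with a called gap at B3LYP-D3(BJ)/def2-SVP the order is the same at B3LYP-D3(BJ)/def2-TZVP for 116, the other way round for 1 and too close to call for 11; this pair is among those counted.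

If a further pair of this class is in question, the gap at B3LYP-D3(BJ)/def2-SVP stands for the gap at B3LYP-D3(BJ)/def2-TZVP, give or take 0.9 kcal/mol in eight cases of ten; a barrier by itself moves by 4.0 kcal/mol in the median, at least twice as far as a gap (0.4 kcal/mol); these numbers leave aside how near either level comes to the truth.

This pair's own move of the gap, 1.2 kcal/mol, lies beyond the 0.9 kcal/mol that covers eight cases of ten; and the order stands: the lower barrier is the dimethoxymethyl member's at B3LYP-D3(BJ)/def2-SVP and at B3LYP-D3(BJ)/def2-TZVP.

How often such an estimate holds was counted on some computed cases of the class; for further cases it may hold less often.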